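Question: in the step `C/[N:6]=[CH:4]/[O:3][C:1](=O)C(F)F>>C[N:6]([CH:4]=[O:3])[C:1](=O)C(F)F`, which bonds change, how high is the barrier, and what does the transition state look like?

Seeing the structures, the forecaster reasoned that the difluoroacetyl group would migrate from O3 to N6.

As drawn, from left to right, this step is a Mumm rearrangement.

The drawn structures give the starting point. In the reactant, N6 carries a methyl group and a double bond to C4. C4 carries one hydrogen and a single bond to O3, and O3 is bonded to the carbonyl carbon C1, which bears the difluoromethyl group. In the product, N6 is bonded to the methyl group, to C4 and to C1, and O3 is a carbonyl oxygen on C4. The new bond N6-C1 forms and O3-C1 breaks. C4-O3 rises to a double bond, and C4-N6 drops to a single bond.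

The forecaster pictured a transition state in which C1 would bridge N6 and O3 in a small ring that also held C4. It reasoned that the nitrogen lone pair would have to reach C1 from an awkward angle inside that ring. It mistakenly thought that this lone pair would be partly engaged in the double bond to C4, whereas the lone pair lies in the imidate plane, orthogonal to the π bond. In the forecaster's view, both points should make the barrier harder to cross. Two other features should work the opposite way. The difluoromethyl group should make C1 considerably more electrophilic. The developing double bond at C4 should assist the cleavage of O3-C1. The forecaster judged that the overall conversion would be clearly exothermic. It inferred from this that the transition state should not be late. With such a small ring, both changing bonds should be considerably stretched and of similar length, and N6-C1 should be somewhat the longer. The forecaster concluded that the transition state would be central, and it attached a value to the barrier and to each of the two distances.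

The calculation now takes over. Barriers are counted from the minimum at the reactant end of the path; unless something else is named they are given in electronic energy, in the gas phase, at ωB97M-V/def2-TZVP//B3LYP-D3(BJ)/def2-SVP. For this step the calculation gives a barrier in electronic energy above the minimum at the reactant end of the path at ωB97M-V/def2-TZVP//B3LYP-D3(BJ)/def2-SVP in the gas phase that comes to 15.8 kcal/mol. The blind forecast of 28.0 kcal/mol for the barrier in electronic energy above the minimum at the reactant end of the path at ωB97M-V/def2-TZVP//B3LYP-D3(BJ)/def2-SVP in the gas phase lies 12.2 kcal/mol over the calculated value. The step as a whole has a reaction energy of -19.9 kcal/mol in electronic energy between the minima at the two ends of the path at ωB97M-V/def2-TZVP//B3LYP-D3(BJ)/def2-SVP in the gas phase.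

Next comes the geometry, beginning with the forming bond. The path ends with N6-C1 measuring 1.40 Å at the product end of the path, and the optimised transition state has N6-C1 measuring 1.83 Å at the transition state. The forecast of 1.95 Å for N6-C1 is 0.12 Å longer than the calculated value and counts as a hit.

The breaking bond is the second distance to examine. The path opens with O3-C1 measuring 1.37 Å at the reactant end of the path, and the transition state has O3-C1 measuring 1.66 Å at the transition state. The forecast of 1.80 Å for O3-C1 is 0.14 Å longer than the calculated value and counts as a hit.

Distances alone leave the electronic side of the step open, so bond orders and charges come next. By bond order is meant the Wiberg bond order in the IAO basis, by charge the IAO charge, at B3LYP-D3(BJ)/def2-SVP. The two bonds that form and break show a bond order of 0.46 for N6-C1 at the transition state and a bond order of 0.56 for O3-C1. Within the chain between oxygen and nitrogen, the calculation shows a bond order of 1.28 for C4-O3 and a bond order of 1.62 for C4-N6.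

For the charges, each atom is compared along the path. The nitrogen opens with N6 with a charge of -0.29 e at the reactant end of the path and comes to N6 with a charge of -0.23 e at the transition state. The same comparison for the departing oxygen places O3 with a charge of -0.31 e at the reactant end of the path beside O3 with a charge of -0.39 e at the transition state. For the migrating carbon, C1 with a charge of 0.50 e at the reactant end of the path stands beside C1 with a charge of 0.46 e at the transition state.

How far have the two bonds come at the transition state? N6-C1 has made 42% of its change in bond order, and O3-C1 has made 44% of its change in bond order. On average the two forming and breaking bonds stand at 43% of their change in bond order. O3-C1 and N6-C1 are about equally far along at the transition state. The blind forecast that the transition state would be central holds: the transition state is central.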